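Student: How high is the barrier when `[H]/N=C(/C)C(C)(C)NC` splits into `C=[NH+][C-](C)C` and `[H]/N=C/C`, and what does the transition state look like?

Tutor: Let me begin with somebody who saw only the drawings and had to guess. The forecaster reasoned that the hydrogen would be handed over inside a small ring. It expected the angle at that hydrogen to be bent away from a straight line, and it expected this to add to the cost. The forecaster thought the receiving carbon would get no strong help from its nitrogen. The forecaster judged that the carbon left behind would carry negative charge, that only the neighbouring positive nitrogen would steady it, and that its two methyl groups would work against it. A product with separated charges should, in the forecaster's view, lie high above a neutral reactant when there is no medium around it. From this the forecaster concluded that the transition state would be late, with the old bond to hydrogen stretched and the new one short. On the same reasoning it expected a high barrier.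

Now the structures themselves, with labels: `[H]/N=[C:9](/C)[C:7](C)(C)[NH:5][CH3:1]>>C[C-:7](C)[NH+:5]=[CH2:1].[H]/N=[CH:9]/C`. In the reactant, H1 sits on the methyl carbon C1, which is bonded to N5. N5 is bonded to C7, the carbon with two methyl groups, and C7 is bonded to the imine carbon C9. Between reactant and products C9-H1 forms, C7-C9 breaks and C1-H1 breaks. The atoms H1, C1, N5, C7 and C9 make a ring of five at the transition state. In the products, C1-N5 is drawn as a double bond, N5 bears a formal positive charge and C7 a formal negative one, and C9 belongs to the second molecule.

Geometry comes next. The calculation places C9-H1 at 1.29 Å and C7-C9 at 2.21 Å and C1-H1 at 1.54 Å at the transition state.

To say how far each bond has changed we need a convention: charges are IAO charges and bond orders are Wiberg bond orders in the IAO basis, at B3LYP-D3(BJ)/def2-SVP on the data set's geometries. On the hydrogen's new bond, C9-H1 stands at 62% of its change in bond order at the transition state, and on its old one, C1-H1 stands at 61% of its change in bond order. For the carbon-carbon bond, C7-C9 stands at 61% of its change in bond order. The calculation also gives a synchronicity of 0.99 at the transition state. The two bonds to nitrogen show a bond order of 1.24 for C7-N5 at the transition state and a bond order of 1.19 for C1-N5. As for charge, the calculation finds 0.09 e on C7 and -0.31 e on C1. The forecaster's expectation of negative charge on C7 does not hold at the transition state.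

Now the energies, and a word on what they mean: unless something else is named, an energy here is an electronic energy at B3LYP-D3/TZVP in the gas phase, and a barrier is counted from the reactant as the data set optimised it on its own. The RGD1 data set gives the energies, at B3LYP-D3/TZVP; ours, on the set's geometries, are the bond orders and charges, at B3LYP-D3(BJ)/def2-SVP; the set assigned the saddle point to this reaction with a trained classifier, and it reports no path followed from it at a DFT level. For the climb the calculation gives a 65.8 kcal/mol barrier in electronic energy at B3LYP-D3/TZVP in the gas phase (above the reactant as the data set optimised it on its own). Between the two sides it gives a reaction energy in electronic energy at B3LYP-D3/TZVP in the gas phase (between the molecules of the two sides, each as the data set optimised it on its own) that comes to 46.4 kcal/mol. For the way back it gives a reverse barrier of 19.4 kcal/mol in electronic energy at B3LYP-D3/TZVP in the gas phase (above the separate products, each as the data set optimised it on its own).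

That leaves the comparison, item by item. On the barrier: the blind forecast of 52.0 kcal/mol for the barrier in electronic energy at B3LYP-D3/TZVP in the gas phase (above the reactant as the data set optimised it on its own) came out 13.8 kcal/mol too low. On the look of the saddle point: the blind forecast that the transition state would be late holds: the saddle point is late. On the new bond to hydrogen: the blind forecast of 1.30 Å for C9-H1 at the transition state came out 0.01 Å too long, which counts as a hit. On the old bond to hydrogen: the forecast of 1.40 Å for C1-H1 came out 0.14 Å too short, which counts as a hit.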